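In `C=[C:2]1C[CH:4]1[CH:5]=[CH2:8]` a three-membered ring contains three carbons: C2, which bears an exocyclic methylene group; C4, which bears a vinyl group made of C5 and C8; and an unlabelled ring methylene. C2 and C4 are also bonded directly to each other, and that ring bond stands between the two unsaturated groups. The partner is dihydrogen, with Ha and Hb as its atoms. The step as drawn is `C=[C:2]1C[CH:4]1[CH:5]=[CH2:8].[H][H]>>C=[CH:2]C/[CH:4]=[CH:5]\[CH3:8]`. Reading across the arrow, Ha-Hb breaks and C4-C2 breaks, and the three-membered ring opens. Two new bonds form: C2-Ha at the ring carbon that keeps its methylene group, and C8-Hb at the terminal carbon of the vinyl group. C8-C5 drops to a single bond and C4-C5 rises to a double bond. C8 ends as a methyl group, and the product `C=[CH:2]C/[CH:4]=[CH:5]\[CH3:8]` is an open chain with two double bonds. At the saddle point the reacting atoms C2, C4, C5, C8, Hb and Ha form a ring of six atoms.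

This saddle point and the minima on both sides were optimised at B3LYP-D3(BJ)/def2-SVP in the gas phase; every other level named below is a single point on those geometries. Two questions are open. What does a change of level do to the barrier of this step, and how high is that barrier at each level? Barriers are counted from the separated molecules; unless something else is named they are given in electronic energy, in the gas phase, at B3LYP-D3(BJ)/def2-SVP.

Three single points stand beside the geometry's own level. In electronic energy in the gas phase, the change from B3LYP-D3(BJ)/def2-SVP to B3LYP/def2-SVP//B3LYP-D3(BJ)/def2-SVP raises the barrier, counted from the separated molecules, by 3.8 kcal/mol. For the next single point, in electronic energy in the gas phase, the change from B3LYP-D3(BJ)/def2-SVP to M06-2X/def2-TZVP//B3LYP-D3(BJ)/def2-SVP raises the barrier, counted from the separated molecules, by 8.4 kcal/mol. For the third, in electronic energy in the gas phase, the change from B3LYP-D3(BJ)/def2-SVP to ωB97M-V/def2-TZVP//B3LYP-D3(BJ)/def2-SVP raises the barrier, counted from the separated molecules, by 8.4 kcal/mol.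

With the shifts stated, the barriers themselves come next. The barrier in electronic energy above the separated molecules in the gas phase, always with the saddle point and the minima on both sides as optimised at B3LYP-D3(BJ)/def2-SVP, comes to 40.0 kcal/mol at B3LYP-D3(BJ)/def2-SVP, 43.8 kcal/mol at B3LYP/def2-SVP, 48.4 kcal/mol at M06-2X/def2-TZVP and 48.4 kcal/mol at ωB97M-V/def2-TZVP.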